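Which bonds, by their atom labels, have to be made and broken in `C[C:4](=[CH2:8])/[CH:3]=[CH:9]/Cl.N#C[C:6]#[CH:1]>>C[C:4]1=[CH:3][C@H:9](Cl)[CH:1]=[C:6](C#N)[CH2:8]1`? As drawn, from left to right, this step is a Diels-Alder reaction with an alkyne as the dienophile. Two bonds form, C8-C6 and C9-C1, and no bond breaks as drawn, while four others change their order.

What are you looking at on the left? The diene is an open chain of four carbons, C8, C4, C3 and C9, with double bonds at C8-C4 and C3-C9. C8 is a methylene end with two hydrogens. C4 carries a methyl group, and C3 carries one hydrogen. C9, at the other end of the chain, carries one hydrogen and the chlorine, and as drawn the chlorine stands trans to C4 across the C3-C9 double bond. The second molecule has its triple bond between C6 and C1. C6 carries the cyano group, and C1 carries one hydrogen.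

Which end meets which? You can read that off the product: C8, the methylene end, is bonded to C6, the carbon with the cyano group, and C9, the carbon with the chlorine, is bonded to C1, the carbon with the hydrogen.

And what becomes of the bonds already there? C8-C4 and C3-C9 each drop to a single bond. C4-C3 rises to a double bond. C6-C1 drops from a triple bond to a double bond.

What is new in the product? The two new bonds close a six-membered ring, and C9, now a ring carbon with its hydrogen and chlorine, is a stereocentre, drawn with one configuration.

B3LYP-D3(BJ)/def2-SVP, gas phase, for energies, geometries and harmonic frequencies alike; in this class two molecules meet at the saddle point, and both barriers count from the separated molecules. Zero-point energy is what a molecule's vibrations keep at absolute zero; a barrier takes in its change from starting point to saddle point. The barrier goes from 14.1 kcal/mol in electronic energy to 14.7 kcal/mol with zero-point energy: by +0.6 kcal/mol. In the 78 reactions counted for this class the median correction is +1.0 kcal/mol, four in five from +0.6 kcal/mol to +1.2 kcal/mol. Among these reactions a correction of +1.0 kcal/mol brought the electronic barrier to the one with zero-point energy, within a margin of 0.4 kcal/mol, in at least four cases in five. Here: 14.1 kcal/mol plus 1.0 kcal/mol makes 15.1 kcal/mol, against 14.7 kcal/mol computed: 0.4 kcal/mol apart, inside the margin.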